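`CC[N+:1](=[CH2:5])[O-:6].COC(=O)OC[C:2]#[CH:4]>>CC[N:1]1[CH2:5][CH:4]=[C:2](COC(=O)OC)[O:6]1`

`CC[N+:1](=[CH2:5])[O-:6].FC[C:2]#[CH:4]>>CC[N:1]1[CH2:5][CH:4]=[C:2](CF)[O:6]1`

As drawn, from left to right, either reaction is a 1,3-dipolar cycloaddition of a nitrone to an alkyne.

The methoxycarbonyloxy member and the fluoro member share one nitrone and one pattern of bonding. In the nitrone, C5 is a methylene end doubly bonded to N1; N1 bears an ethyl group and a formal positive charge, and O6, singly bonded to N1, bears a formal negative charge. Each alkyne is terminal: C4 carries a hydrogen, and C2, triply bonded to C4, carries a methylene carbon. In both reactions two bonds form, C5-C4 and O6-C2. The C5-N1 bond drops to a single bond, and C4-C2 drops to a double bond. The one change lies on the methylene carbon attached to C2. In the methoxycarbonyloxy member that carbon bears the methoxycarbonyloxy group, bound through an oxygen atom; in the fluoro member it bears a fluorine atom. Either group thus stands one carbon away from C2, an atom that gains a bond. Each product is a ring of five atoms, N1, C5, C4, C2 and O6, with the ethyl group on N1 and a double bond between C4 and C2. The changed group stays on its methylene carbon, outside the ring.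

Both members' barriers are counted from the separated molecules; the numbers compared are electronic energies in the gas phase; both levels are asked on one set of geometries, optimised at B3LYP-D3(BJ)/def2-SVP; at 1.0 kcal/mol or less a gap counts as too close to call.

At B3LYP/def2-SVP the barrier is 11.3 kcal/mol for the methoxycarbonyloxy member and 10.9 kcal/mol for the fluoro member; the gap, 0.4 kcal/mol, is too close to call.

The barriers at B3LYP-D3(BJ)/def2-SVP are 4.0 kcal/mol for the methoxycarbonyloxy member and 5.3 kcal/mol for the fluoro member, a gap of 1.3 kcal/mol with the methoxycarbonyloxy member as the lower.

Set against B3LYP/def2-SVP, B3LYP-D3(BJ)/def2-SVP moves the methoxycarbonyloxy member's barrier by -7.3 kcal/mol and the fluoro member's by -5.6 kcal/mol; the fluoro member's barrier less the methoxycarbonyloxy member's makes a gap of -0.4 kcal/mol before the change and of +1.3 kcal/mol after, a move of 1.7 kcal/mol.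

Among 266 counted pairs that 274 reactions of the class form, a gap moves by 0.6 kcal/mol in the median where a barrier moves by 7.4 kcal/mol (sizes alone), and by 1.1 kcal/mol or less in eight pairs of ten; the order that is called at B3LYP/def2-SVP, in 181 pairs, stands at B3LYP-D3(BJ)/def2-SVP in 157, is turned round in 2 and is too close to call in 22; the count holds this pair too.

For a further pair of this class, the gap at B3LYP-D3(BJ)/def2-SVP is estimated as the gap at B3LYP/def2-SVP, plus or minus 1.1 kcal/mol in eight cases of ten; against a gap's 0.6 kcal/mol, a barrier's own median move is 7.4 kcal/mol: twice as much or more; how true either level is lies outside these numbers.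

This pair's own move of the gap, 1.7 kcal/mol, lies beyond the 1.1 kcal/mol of eight in ten; and an order that cannot be called at B3LYP/def2-SVP is called at B3LYP-D3(BJ)/def2-SVP: the lower barrier is the methoxycarbonyloxy member's.

How often such an estimate holds was counted on some computed cases of the class; for further cases it may hold less often.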